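Take only what the drawing allows: `C[C:3](N)=[O:8].C=[CH:6][CH:9](C)[NH2:4]>>[H]/[N:4]=[CH:9]/C.C=[CH:6][C:3](C)(N)[OH:8]`. On the left, C3 carries a methyl group and an amino group and is double-bonded to O8. In the second molecule, C9 carries a methyl group, the nitrogen N4 and a vinyl group whose inner carbon is C6, and N4 carries H4 beside one further hydrogen. On the right, C6 sits on C3, the former H4 sits on O8, and N4 is double-bonded to C9. C6-C3 forms and H4-O8 forms, while C9-C6 breaks and N4-H4 breaks. C9-N4 rises to a double bond, and C3-O8 drops to a single bond. Two bonds form and two break, and C3, O8, H4, N4, C9 and C6 make up a ring of six atoms at the transition state. That much is reading, and all the rest has to be asked.

What should the structures lead one to expect? The forecaster reasoned that a strong carbon-carbon bond would have to be cleaved. It reasoned that the vinyl carbon would have to attach to a poor electrophile, since the amide nitrogen should donate into the carbonyl. It expected the loss of amide conjugation to weigh on the barrier as well. The forecaster expected a clearly uphill step, and it reasoned that the transition state should therefore lie late, with C9-C6 largely broken and C6-C3 largely made. The forecaster thought the amide oxygen quite basic and H4 the easiest coordinate to move, so it expected N4-H4 to change before C6-C3. That motion should build a push from the nitrogen lone pair that would weaken C9-C6. The path would then run in two stages, first hydrogen motion and then the reorganization of the heavy atoms.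

What would have to be known to test any of this? The energies and the bond orders along the path, and the terms on which they are stated. Those terms come before anything else: barriers are counted from the complex of the two partners; unless something else is named they are given in electronic energy, in the gas phase, at B3LYP-D3(BJ)/def2-SVP. For the bonds, by bond order is meant the Wiberg bond order in the IAO basis.

What is there to look at on the way up? The four bonds that form or break, and the energy that goes with them. At 51% of the stretch of the path in which the bonds change the electronic energy at B3LYP-D3(BJ)/def2-SVP in the gas phase is 70.9 kcal/mol above the complex of the two partners, with C6-C3 at 2.05 Å (bond order 0.40), H4-O8 at 1.48 Å (0.20), C9-C6 at 2.19 Å (0.41), N4-H4 at 1.08 Å (0.70).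

Is that point the top of the climb? The position of the transition state has to be known before anyone can say. The transition state comes at 58% of the stretch of the path in which the bonds change.

How high, then, is the saddle point? For its height the calculation gives a 72.6 kcal/mol barrier in electronic energy above the complex of the two partners at B3LYP-D3(BJ)/def2-SVP in the gas phase. Beside it stands an 80.1 kcal/mol barrier in electronic energy above the complex of the two partners at ωB97M-V/def2-TZVP//B3LYP-D3(BJ)/def2-SVP in the gas phase. On the height, the blind forecast of 48.0 kcal/mol for the barrier in electronic energy above the complex of the two partners at B3LYP-D3(BJ)/def2-SVP in the gas phase lies 24.6 kcal/mol under the calculated value. The placing of the saddle point is the next matter: the blind forecast that the transition state would be late does not hold: judged by how far the bond changes have come, the transition state is central.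

Do the bonds change together or one after the other? Along the path C9-C6 changes before N4-H4, and along the path N4-H4 and H4-O8 change together. What does that sequence rest on? The place on the path where each bond has reached the midpoint of its change is what needs checking. C9-C6 reaches half of its change at 46% of the stretch of the path in which the bonds change. Next to it, N4-H4 reaches half of its change at 63% of that stretch. The forecast that hydrogen motion would come first, ahead of the change in C9-C6, does not hold. The pairing of N4-H4 with C6-C3 needs its own answer: the blind forecast that N4-H4 would change before C6-C3 along the path has the numbers leaning against it: the bond orders on the way up put C6-C3 ahead, though not by enough on every measure for a firm call.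

And the form of the path as a whole? The forecast that the path would run in two stages does not hold: the path has a single stage.

What is left to inspect lies past the saddle point, in the same four bonds and the same energy scale. At 99% of the stretch of the path in which the bonds change the electronic energy at B3LYP-D3(BJ)/def2-SVP in the gas phase is 40.7 kcal/mol above the complex of the two partners, with C6-C3 at 1.60 Å (bond order 0.93), H4-O8 at 0.99 Å (0.71), C9-C6 at 2.55 Å (0.05), N4-H4 at 1.62 Å (0.17).

At 99% of that stretch the path is not yet at its end: the energy there lies 17.5 kcal/mol above the minimum at the product end of the path. The step has a reaction energy of 23.2 kcal/mol in electronic energy between the minima at the two ends of the path at B3LYP-D3(BJ)/def2-SVP in the gas phase.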